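Seeing `CC/[N:6]=[N:1]\[CH:8]=[CH:7]/[OH:2]` beside `CC[NH:6]/[N:1]=[CH:8]\[CH:7]=[O:2]`, the forecaster thought at once of a hydrogen moving within one molecule. H2 sits on O2 at one end of the chain and ends on N6 at the other. Between these ends lie C7, C8 and N1. As drawn, O2-H2 breaks and N6-H2 forms, C7-O2 rises to a double bond, C7-C8 drops to a single bond, C8-N1 rises to a double bond, and N1-N6 drops to a single bond. With H2 counted in, the reacting atoms close a ring of six at the transition state.

How high would the climb be? The forecaster reasoned that the double bonds of the chain would shift along with the hydrogen, so that no separation of charge should build up. It thought that O2 would give up the hydrogen readily and that N6 would take it readily. The forecaster assumed that the two ends already lie close in the starting structure, so the hydrogen should have a short way to go and the heavy atoms should need to move only slightly. A low barrier was what it expected.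

Where would the transition state lie? The forecaster judged the product to be the more stable arrangement, and it reasoned that the step should therefore run downhill. From that it inferred that the transition state would come early, with H2 expected to be still closer to O2 than to N6.

What are the two distances to H2? On the oxygen side the optimised structures have O2-H2 at 0.97 Å at the reactant end of the path and then O2-H2 at 1.22 Å at the transition state. About this breaking bond, the forecast of 1.15 Å for O2-H2 is 0.07 Å shorter than the calculated value and counts as a hit. On the nitrogen side the saddle point shows N6-H2 at 1.31 Å, and the path ends with N6-H2 at 1.03 Å at the product end of the path. The blind forecast of 1.35 Å for N6-H2 at the transition state is 0.04 Å longer than the calculated value and counts as a hit.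

How far have the bonds come at that point? A word on the measures is due here: the bond orders are of Wiberg's kind, in the IAO basis and the charges are IAO charges, at B3LYP-D3(BJ)/def2-SVP. The saddle point has O2-H2 with a bond order of 0.45 at the transition state and N6-H2 with a bond order of 0.41. In terms of progress, O2-H2 has covered 51% of the way to its product bond order, and N6-H2 has covered 50% of the way to its product bond order. The chain between the two ends is caught in the middle of its own change, with C7-O2 with a bond order of 1.46, C7-C8 with a bond order of 1.29 and C8-N1 with a bond order of 1.51. The remaining link of the ring is N1-N6 with a bond order of 1.33. As to the place of the saddle point on the path, the blind forecast that the transition state would be early does not hold: this is a central transition state.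

What does the step release, and what does it cost? For the energies a convention is needed: unless something else is named, an energy here is an electronic energy at ωB97M-V/def2-TZVP on geometries from B3LYP-D3(BJ)/def2-SVP in the gas phase, and a barrier is counted from the minimum at the reactant end of the path. Between its two ends the step has a -25.2 kcal/mol reaction energy in electronic energy between the minima at the two ends of the path at ωB97M-V/def2-TZVP//B3LYP-D3(BJ)/def2-SVP in the gas phase. For the climb, keeping the structures of the saddle point and of the minima on both sides as B3LYP-D3(BJ)/def2-SVP gave them, the barrier in electronic energy above the minimum at the reactant end of the path in the gas phase is 24.7 kcal/mol at B3LYP-D3(BJ)/def2-SVP, 29.7 kcal/mol at M06-2X/def2-TZVP and 28.8 kcal/mol at ωB97M-V/def2-TZVP. Regarding that height, the blind forecast of 10.0 kcal/mol for the barrier in electronic energy above the minimum at the reactant end of the path at ωB97M-V/def2-TZVP//B3LYP-D3(BJ)/def2-SVP in the gas phase lies 18.8 kcal/mol under the calculated value.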